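`CO[C:6](=[CH2:1])[CH2:9][O:4][C:2]#[N:5]`

Ring to watch, six atoms: C1, C6, C9, O4, C2 and N5, in `CO[C:6](=[CH2:1])[CH2:9][O:4][C:2]#[N:5]>>CO[C:6]([CH2:1][N:5]=[C:2]=[O:4])=[CH2:9]`. The reactant is an open chain. C6 is the middle carbon of a three-carbon unit and carries a methoxy group, and its double bond goes to the methylene end, C1. Its other neighbour, C9, is a methylene that holds O4, and O4 holds the cyano group, C2 triple-bonded to N5. C1 and C9 bear only hydrogens besides their chain bonds. In one step, N5-C1 forms and O4-C9 breaks. Around the ring, C6-C1 drops to a single bond, C9-C6 rises to a double bond, C2-O4 rises to a double bond, and N5-C2 goes from triple to double. New in the product: C1 is a methylene bound to N5, C9 is the terminal methylene, and O4 is a terminal oxygen on C2, which now carries two double bonds.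

The numbers of 34 reactions of our own computing, each, as drawn, a [3,3]-sigmatropic rearrangement of an allylic cyanate or thiocyanate to an isocyanate or isothiocyanate, stand together on a card (a summary in numbers, counted over reactions of one class) of this reaction's class; they all start from an allyl cyanate. From member to member of the card the group on the middle allyl carbon of the cyanate changes; as drawn they differ in nothing else. Energies are electronic energies at ωB97M-V/def2-TZVP//B3LYP-D3(BJ)/def2-SVP in the gas phase; a barrier counts from the minimum at the reactant end of the path. The card's barriers have a median of 20.0 kcal/mol; eight of ten lie between 18.8 kcal/mol and 23.4 kcal/mol. The card checks itself: one member is left out and estimated by the median of the rest, and so each in turn; the mean miss is 1.3 kcal/mol, and for 79% of the members the estimate comes within two kcal/mol. This reaction's own estimate, made without it, is 20.0 kcal/mol. Computed for this reaction itself, the barrier is 23.9 kcal/mol. This barrier lies over the upper end of the span in which eight of ten of the card's barriers lie. The estimate is 3.9 kcal/mol too low; this miss is larger than the card's mean error, 1.3 kcal/mol. At the saddle point, in eight of ten of the card's reactions N5-C1 measures between 2.33 Å and 2.44 Å; the card's estimate is 2.41 Å, the calculated length 2.41 Å; in eight of ten of the card's reactions O4-C9 measures between 1.97 Å and 2.07 Å; the card's estimate is 2.02 Å, the calculated length 2.07 Å.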